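`Br/[CH:4]=[CH:2]/[CH:7]=[CH2:6].O=C[C:8](Br)=[CH2:3]`

Two new carbon-carbon bonds have to form in this cycloaddition, and they draw on four atoms: the chain ends C4 and C6 of the diene `Br/[CH:4]=[CH:2]/[CH:7]=[CH2:6]` and the alkene carbons C3 and C8 of `O=C[C:8](Br)=[CH2:3]`. Whatever the pairing of these atoms, C6-C7, C2-C4 and C8-C3 each drop to a single bond, C7-C2 rises to a double bond, and a six-membered ring closes. C4 carries a bromine atom and C6 is a methylene end. C8 carries a bromine atom and the formyl group, and C3 is a methylene end.

The fork lies first in the pairing. On the meta paths C6-C8 and C4-C3 form, and C3 stands between the two bromine-bearing carbons in the product. On the ortho paths C6-C3 and C4-C8 form, and those two carbons end up bonded to each other. Each pairing then goes by two names, exo and endo, and the four products differ: `O=C[C@]1(Br)CC=C[C@@H](Br)C1` for exo meta, `O=C[C@]1(Br)CCC=C[C@@H]1Br` for endo ortho, `O=C[C@]1(Br)CC=C[C@H](Br)C1` for endo meta and `O=C[C@]1(Br)CCC=C[C@H]1Br` for exo ortho. All four transition states have a ring of six reacting atoms, and in each the formyl group is s-cis to the reacting C8-C3 double bond. Three questions are open. Which of the two new bonds has come further on each path? How high is each barrier? How do the reaction energies of the four paths compare with those barriers?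

Where bond change is weighed below, bond orders are Wiberg bond orders in the IAO basis, at B3LYP-D3(BJ)/def2-SVP. The optimised geometry of the first path has C6-C8 at 2.49 Å and C4-C3 at 2.07 Å at the transition state of the exo meta path, and the two forming bonds have made 34% of their change in bond order on average. The next structure has C6-C3 at 1.99 Å and C4-C8 at 2.80 Å at the transition state of the endo ortho path, and the two forming bonds have made 31% of their change in bond order on average. The third has C6-C8 at 2.51 Å and C4-C3 at 2.07 Å at the transition state of the endo meta path, and the two forming bonds have made 34% of their change in bond order on average. The fourth has C6-C3 at 1.99 Å and C4-C8 at 2.77 Å at the transition state of the exo ortho path, and the two forming bonds have made 32% of their change in bond order on average.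

Now the barriers. Energies are given in electronic energy at ωB97M-V/def2-TZVP//B3LYP-D3(BJ)/def2-SVP in the gas phase, unless something else is named, and a barrier is counted from the separated molecules. The calculation gives a barrier on the exo meta path of 17.6 kcal/mol in electronic energy above the separated molecules at ωB97M-V/def2-TZVP//B3LYP-D3(BJ)/def2-SVP in the gas phase. Beside it stands a barrier on the endo ortho path of 15.0 kcal/mol in electronic energy above the separated molecules at ωB97M-V/def2-TZVP//B3LYP-D3(BJ)/def2-SVP in the gas phase. The third path has a barrier on the endo meta path of 16.7 kcal/mol in electronic energy above the separated molecules at ωB97M-V/def2-TZVP//B3LYP-D3(BJ)/def2-SVP in the gas phase. The fourth shows a barrier on the exo ortho path of 16.1 kcal/mol in electronic energy above the separated molecules at ωB97M-V/def2-TZVP//B3LYP-D3(BJ)/def2-SVP in the gas phase.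

The lowest barrier in electronic energy above the separated molecules at ωB97M-V/def2-TZVP//B3LYP-D3(BJ)/def2-SVP in the gas phase in the series is 15.0 kcal/mol, on the endo ortho path. The four paths span a range of 2.6 kcal/mol between the lowest and the highest value of the barrier in electronic energy above the separated molecules at ωB97M-V/def2-TZVP//B3LYP-D3(BJ)/def2-SVP in the gas phase in the series. Within the ortho pairing, from the exo ortho path to the endo ortho path the barrier in electronic energy above the separated molecules at ωB97M-V/def2-TZVP//B3LYP-D3(BJ)/def2-SVP in the gas phase goes down by 1.1 kcal/mol, from 16.1 kcal/mol to 15.0 kcal/mol. The endo ortho path is favoured over the exo ortho path, of the paths computed. Within the meta pairing, the barrier in electronic energy above the separated molecules at ωB97M-V/def2-TZVP//B3LYP-D3(BJ)/def2-SVP in the gas phase on the exo meta path, 17.6 kcal/mol, and that on the endo meta path, 16.7 kcal/mol, are about the same.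

What sets the four transition states apart? Take the two new bonds of each pairing in turn. In the meta pairing, C4-C3 is further along than C6-C8 at the transition state of the exo meta path, and at the transition state of the endo meta path, C4-C3 is further along than C6-C8. In the ortho pairing, at the transition state of the exo ortho path, C6-C3 is further along than C4-C8, and at the transition state of the endo ortho path, C4-C8 is less advanced than C6-C3. How evenly are the two bonds being made on each path? In rising order of the synchronicity at the transition state: the endo ortho path, 0.44, and the exo ortho path, 0.49, about the same; the endo meta path, 0.68, and the exo meta path, 0.69, about the same. Where do the transition states stand along the path? The transition state is early in all four paths.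

The products come next. In rising order of the reaction energy in electronic energy between the separate, relaxed molecules of the two sides at ωB97M-V/def2-TZVP//B3LYP-D3(BJ)/def2-SVP in the gas phase: the exo meta path, -50.0 kcal/mol, and the endo meta path, -49.9 kcal/mol, about the same; the exo ortho path, -47.7 kcal/mol, and the endo ortho path, -47.3 kcal/mol, about the same. Does the reaction energy go along with the barrier here?

Among the four paths, in every pair that differs in both, the lower barrier in electronic energy above the separated molecules at ωB97M-V/def2-TZVP//B3LYP-D3(BJ)/def2-SVP in the gas phase goes with the higher reaction energy between the separate, relaxed molecules of the two sides; in one further pair the barrier differs though the reaction energy does not.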